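Two aryl groups sit next to the reacting atoms of `Brc1ccc(-[c:1]2[n:3][n:6][n:2](-c3ccccc3)[n:5]2)cc1`: a para-bromophenyl group on the ring carbon C1 and an unsubstituted phenyl group on the ring nitrogen N2. The reaction as drawn is `Brc1ccc(-[c:1]2[n:3][n:6][n:2](-c3ccccc3)[n:5]2)cc1>>Brc1ccc([C:1]#[N+:5][N-:2]c2ccccc2)cc1.[N:3]#[N:6]`. The step drawn here, read from left to right, is a loss of dinitrogen from a 2,5-disubstituted tetrazole to a nitrile imine.

What does the reactant consist of? Its ring has five atoms, one carbon and four nitrogens, and runs C1, N3, N6, N2, N5 and back to C1. N3, N6 and N5 carry no substituent. C1 and N2 are the two substituted ring atoms; N5 lies between them on one side of the ring, N3 and N6 on the other.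

Which bonds change? Two bonds of the ring break. C1-N3 breaks on the carbon side, and N2-N6 breaks on the side of the substituted nitrogen. The pair N3 and N6 leaves the ring as the second product, `[N:3]#[N:6]`, in which N6-N3 is drawn as a triple bond. Both aryl groups stay on their atoms, and the bromine stays on its benzene ring.

What is new in the organic product `Brc1ccc([C:1]#[N+:5][N-:2]c2ccccc2)cc1`? The ring of the tetrazole is gone, and an open chain of C1, N5 and N2 remains. C1-N5 is drawn as a triple bond. C1 now bears the para-bromophenyl group and that triple bond; N5 carries a formal positive charge, and N2 carries the phenyl group and a formal negative charge.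

Electronic energies in the gas phase, barriers from the reactant at its lowest located minimum; both levels on geometries from B3LYP-D3(BJ)/def2-SVP. At B3LYP-D3(BJ)/def2-SVP this step's barrier is 39.0 kcal/mol, at ωB97M-V/def2-TZVP 47.8 kcal/mol: a move by +8.8 kcal/mol. The class's own record, 171 steps computed alike: a median move of +7.9 kcal/mol, eight of ten from +7.0 kcal/mol to +9.0 kcal/mol: this step lies inside that span. What to allow for on a next step of this class computed alike: 1.1 kcal/mol around the barrier at B3LYP-D3(BJ)/def2-SVP with the class's median added, as in eight of ten or more of these steps. For this step too the sum came within the allowance: 46.9 kcal/mol, 0.9 kcal/mol from its barrier at ωB97M-V/def2-TZVP; without the median added the miss is 8.8 kcal/mol; this step is itself among the 171 steps counted.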